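Notes to self on the methoxy shift in `C[O:6]/[C:9](=[C:8](\N)C#N)[NH2:5]`. Start with what sits where. C9 carries the methoxy oxygen O6 and the amino nitrogen N5. Its neighbour C8, joined to it by the drawn double bond, carries a second amino group and the cyano group. So both alkene carbons hold a nitrogen, and only C9 holds an oxygen.

The product is `C[O:6][C:8](N)(C#N)[C-:9]=[NH2+:5]`. Reading across: O6 ends up on C8, taking its methyl group along. The C8-O6 bond forms and the C9-O6 bond breaks. C8 now has four single bonds, to O6, to the amino nitrogen, to the cyano carbon and to C9. C9-C8 drops to a single bond. C9 is left with two neighbours only, C8 and N5, and is drawn with a negative formal charge, while N5 is drawn positive. C9-N5 rises to a double bond. The whole step written out is `C[O:6]/[C:9](=[C:8](\N)C#N)[NH2:5]>>C[O:6][C:8](N)(C#N)[C-:9]=[NH2+:5]`.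

O6 moves from one carbon to the adjacent one, so at the saddle point the reacting atoms O6, C8 and C9 form a ring of three atoms.

What is open: how high is the climb for this shift, and how much does the number move when the energies are taken again at other levels? The saddle point and the minima on both sides were optimised once, and every other level is a single point on those geometries. Convention for everything below: the level is B3LYP-D3(BJ)/def2-SVP in the gas phase and the energies are given in electronic energy, unless something else is named; a barrier is counted from the minimum at the reactant end of the path.

Shifts come ahead of absolute values. Dispersion term on or off: at B3LYP-D3(BJ)/def2-SVP, in electronic energy, the D3(BJ) dispersion term lowers the barrier, counted from the minimum at the reactant end of the path, by 1.1 kcal/mol. Next level: set against B3LYP-D3(BJ)/def2-SVP, M06-2X/def2-TZVP//B3LYP-D3(BJ)/def2-SVP raises the barrier, counted from the minimum at the reactant end of the path, by 6.2 kcal/mol, both in electronic energy in the gas phase. And the remaining one: set against B3LYP-D3(BJ)/def2-SVP, ωB97M-V/def2-TZVP//B3LYP-D3(BJ)/def2-SVP raises the barrier, counted from the minimum at the reactant end of the path, by 2.1 kcal/mol, both in electronic energy in the gas phase.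

Now the barriers themselves, same order of levels. With the geometry's own level the calculation gives a barrier of 74.4 kcal/mol in electronic energy above the minimum at the reactant end of the path at B3LYP-D3(BJ)/def2-SVP in the gas phase. With the dispersion term left off the calculation gives a barrier of 75.5 kcal/mol in electronic energy above the minimum at the reactant end of the path at B3LYP/def2-SVP//B3LYP-D3(BJ)/def2-SVP in the gas phase. The next single point gives a barrier of 80.6 kcal/mol in electronic energy above the minimum at the reactant end of the path at M06-2X/def2-TZVP//B3LYP-D3(BJ)/def2-SVP in the gas phase. The remaining single point gives a barrier of 76.5 kcal/mol in electronic energy above the minimum at the reactant end of the path at ωB97M-V/def2-TZVP//B3LYP-D3(BJ)/def2-SVP in the gas phase.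

Where does the product end of the path lie? The calculation gives a reaction energy in electronic energy between the minima at the two ends of the path at B3LYP-D3(BJ)/def2-SVP in the gas phase that comes to 40.9 kcal/mol. For the dispersion-free variant it gives a reaction energy in electronic energy between the minima at the two ends of the path at B3LYP/def2-SVP//B3LYP-D3(BJ)/def2-SVP in the gas phase that comes to 41.8 kcal/mol. Then comes a reaction energy in electronic energy between the minima at the two ends of the path at M06-2X/def2-TZVP//B3LYP-D3(BJ)/def2-SVP in the gas phase that comes to 38.1 kcal/mol. The remaining entry is a reaction energy in electronic energy between the minima at the two ends of the path at ωB97M-V/def2-TZVP//B3LYP-D3(BJ)/def2-SVP in the gas phase that comes to 35.4 kcal/mol.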